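`c1ccc([N+:2](=[CH2:4])[O-:5])cc1.NC(=O)[CH:9]=[CH2:3]`

Five atoms carry the whole event: C4, N2 and O5 of `[CH2:4]=[N+:2]([O-:5])c1ccccc1`, and C3 and C9 of `[CH2:3]=[CH:9]C(N)=O`. In the product `NC(=O)[C@H:9]1[CH2:3][CH2:4][N:2](c2ccccc2)[O:5]1` these five atoms are joined in a ring. C4-C3 forms and O5-C9 forms; C4-N2 drops to a single bond, and C3-C9 drops to a single bond. The saddle point is exo, with the amide carbonyl group s-cis to the reacting C3-C9 double bond.

That much is read from the drawings. How high is the barrier? Before any figure means anything, a sceptic has to ask two things. Which kind of energy is meant? And from which starting point is the climb counted?

The convention comes before the figures: energies are given in electronic energy at ωB97M-V/def2-TZVP//B3LYP-D3(BJ)/def2-SVP in the gas phase, unless something else is named, and a barrier is counted from the separated molecules. For this saddle point the calculation finds a barrier of 3.6 kcal/mol in electronic energy above the separated molecules at ωB97M-V/def2-TZVP//B3LYP-D3(BJ)/def2-SVP in the gas phase.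

What does the vibrational ground state do to it? The next entry is a barrier of 5.5 kcal/mol in electronic energy with zero-point energy above the separated molecules at ωB97M-V/def2-TZVP//B3LYP-D3(BJ)/def2-SVP in the gas phase. The enthalpy of activation is the difference in heat content between the saddle point and the chosen starting point, thermal terms included. Here it comes out as a barrier of 4.8 kcal/mol in enthalpy above the separated molecules at ωB97M-V/def2-TZVP//B3LYP-D3(BJ)/def2-SVP in the gas phase.

Where does the free energy stand? With all modes taken as harmonic, the computed value is a barrier of 18.3 kcal/mol in free energy (harmonic, 1 atm) above the separated molecules at ωB97M-V/def2-TZVP//B3LYP-D3(BJ)/def2-SVP in the gas phase. How are the softest vibrations handled? The other treatment yields a barrier of 19.3 kcal/mol in free energy (low modes after Grimme, 1 atm) above the separated molecules at ωB97M-V/def2-TZVP//B3LYP-D3(BJ)/def2-SVP in the gas phase. Which standard state is meant? With that changed, the same treatment of the modes yields a barrier of 17.4 kcal/mol in free energy (low modes after Grimme, 1 M) above the separated molecules at ωB97M-V/def2-TZVP//B3LYP-D3(BJ)/def2-SVP in the gas phase.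

Now the second question. What does the climb come to when it is counted from the other starting point? The electronic entry for that zero is a barrier of 11.5 kcal/mol in electronic energy above the complex of the two partners at ωB97M-V/def2-TZVP//B3LYP-D3(BJ)/def2-SVP in the gas phase. The free-energy entry is a barrier of 13.3 kcal/mol in free energy (low modes after Grimme, 1 atm) above the complex of the two partners at ωB97M-V/def2-TZVP//B3LYP-D3(BJ)/def2-SVP in the gas phase. How far apart do the two zeros lie at the level of the geometries? There, counted from the complex of the two partners the barrier in electronic energy at B3LYP-D3(BJ)/def2-SVP in the gas phase is 10.3 kcal/mol higher than counted from the separated molecules. One caution: in a basis of this size each partner borrows the other's basis functions once the two are close, which lowers the complex and the transition state by a few kcal/mol against the separated molecules (basis-set superposition).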